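Start with what is attached to the reacting atoms. In `[CH:3]#[N+:2][NH-:6]` three atoms stand in a row: the carbon C3, which carries one hydrogen, the central nitrogen N2 with a formal positive charge, and the terminal nitrogen N6, which carries one hydrogen and a formal negative charge. In `COB(OC)/[CH:4]=[CH:1]/C` the double bond C4-C1 bears the dimethoxyboryl group on C4 and a methyl group on C1, on opposite sides of the double bond.

Which bonds must change to reach `COB(OC)[C@@H:4]1[CH:3]=[N:2][NH:6][C@H:1]1C`? C3-C4 forms and N6-C1 forms. C3-N2 drops to a double bond, and C4-C1 drops to a single bond. In the product the boryl-bearing carbon is therefore joined to the carbon end of the three-atom partner, and the methyl-bearing carbon to its nitrogen end.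

What shape does the saddle point have? The reacting atoms C3, N2, N6, C1 and C4 form a ring of five atoms there.

Where do the geometries come from? The saddle point and the minima on both sides of it were optimised at B3LYP-D3(BJ)/def2-SVP; each further level is a single point on those structures.

How high is the barrier, and how far does the number depend on the level named with it? A convention has to come before any energy: what follows is electronic energy at B3LYP-D3(BJ)/def2-SVP in the gas phase wherever nothing else is named, with each barrier counted from the separated molecules.

What do the four levels give for the barrier? In the calculation, on the geometries optimised at B3LYP-D3(BJ)/def2-SVP, the saddle point's and those of the minima on both sides, the barrier in electronic energy above the separated molecules in the gas phase comes to 1.5 kcal/mol at B3LYP-D3(BJ)/def2-SVP, 0.8 kcal/mol at B3LYP-D3(BJ)/6-31G(d), 0.8 kcal/mol at PBE0-D3(BJ)/def2-SVP and 7.4 kcal/mol at ωB97X-D/def2-TZVP.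

What does the ring closure release at the geometry's own level? The computed answer is a reaction energy in electronic energy between the separate, relaxed molecules of the two sides at B3LYP-D3(BJ)/def2-SVP in the gas phase that comes to -60.4 kcal/mol. The second basis set yields a reaction energy in electronic energy between the separate, relaxed molecules of the two sides at B3LYP-D3(BJ)/6-31G(d)//B3LYP-D3(BJ)/def2-SVP in the gas phase that comes to -61.9 kcal/mol. The next functional yields a reaction energy in electronic energy between the separate, relaxed molecules of the two sides at PBE0-D3(BJ)/def2-SVP//B3LYP-D3(BJ)/def2-SVP in the gas phase that comes to -69.7 kcal/mol. The remaining level yields a reaction energy in electronic energy between the separate, relaxed molecules of the two sides at ωB97X-D/def2-TZVP//B3LYP-D3(BJ)/def2-SVP in the gas phase that comes to -63.7 kcal/mol.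

How does each barrier stand against that of the geometry's own level? Set against B3LYP-D3(BJ)/def2-SVP, B3LYP-D3(BJ)/6-31G(d)//B3LYP-D3(BJ)/def2-SVP moves the barrier, counted from the separated molecules, by 0.7 kcal/mol, which counts as about the same, both in electronic energy in the gas phase. Set against B3LYP-D3(BJ)/def2-SVP, PBE0-D3(BJ)/def2-SVP//B3LYP-D3(BJ)/def2-SVP moves the barrier, counted from the separated molecules, by 0.7 kcal/mol, which counts as about the same, both in electronic energy in the gas phase. Set against B3LYP-D3(BJ)/def2-SVP, ωB97X-D/def2-TZVP//B3LYP-D3(BJ)/def2-SVP raises the barrier, counted from the separated molecules, by 5.9 kcal/mol, both in electronic energy in the gas phase.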